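`Clc1ccc(/[CH:1]=[S+:9]/[O-:5])cc1.[CH:3]#[CH:7]>>Clc1ccc([C@@H:1]2[S:9][O:5][CH:7]=[CH:3]2)cc1`

`CC(C)/[CH:1]=[S+:9]/[O-:5].[CH:3]#[CH:7]>>CC(C)[C@H:1]1[S:9][O:5][CH:7]=[CH:3]1`

Read from left to right, both reactions drawn here are of one class: each is a 1,3-dipolar cycloaddition of a sulfine (a thiocarbonyl oxide) to an alkyne.

Both reactions share one alkyne partner, acetylene, with its triple bond C3-C7, and one reacting unit in the sulfine: C1 is doubly bonded to S9, and S9 is singly bonded to O5, with a formal positive charge on S9 and a formal negative charge on O5. In each sulfine, C1 carries one hydrogen and one further group. Two bonds form in both reactions: C1-C3 and O5-C7. C1-S9 drops to a single bond in the same step, and C3-C7 stands as a double bond in the product. The group that is changed sits on C1, an atom that is one end of the new bond C1-C3. In the 4-chlorophenyl member, C1 is attached directly to a benzene ring, and the chlorine stands on the ring carbon opposite that attachment. In the isopropyl member, C1 is attached to a carbon that bears two methyl groups and one hydrogen. Each product is a neutral five-membered ring that runs C1, S9, O5, C7, C3 and closes on C1, with sulfur and oxygen adjacent. In each product, C1 is a stereocentre.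

Every barrier below is an electronic energy in the gas phase; the two barriers have one kind of zero: the separated molecules; no structure is optimised anew for either level: the geometries are those of B3LYP-D3(BJ)/def2-SVP; two barriers that lie 1.0 kcal/mol or less apart count as too close to call.

At M06-2X/def2-TZVP the barrier is 19.7 kcal/mol for the 4-chlorophenyl member and 21.5 kcal/mol for the isopropyl member: the 4-chlorophenyl member has the lower one, by 1.8 kcal/mol.

For the 4-chlorophenyl member the barrier at ωB97M-V/def2-TZVP is 19.2 kcal/mol, for the isopropyl member it is 21.7 kcal/mol; the 4-chlorophenyl member's is the lower by 2.5 kcal/mol.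

The 4-chlorophenyl member's barrier moves by -0.5 kcal/mol from M06-2X/def2-TZVP to ωB97M-V/def2-TZVP, the isopropyl member's by +0.2 kcal/mol; with its sign, as the isopropyl member's barrier less the 4-chlorophenyl member's, the gap reads +1.8 kcal/mol and then +2.5 kcal/mol: a move of 0.7 kcal/mol.

Across 566 counted pairs of 461 reactions in this class, barriers move by 0.6 kcal/mol in the median, gaps by 0.2 kcal/mol, each taken without its sign; in eight of ten pairs the gap moves by 0.5 kcal/mol at most; counted over the 259 pairs whose gap is called at M06-2X/def2-TZVP: the same order at ωB97M-V/def2-TZVP in 251, the other order in none, too close to call in 8; this pair is among those counted.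

If a further pair of this class is in question, take the gap at M06-2X/def2-TZVP as the estimate of the gap at ωB97M-V/def2-TZVP, usually to within 0.5 kcal/mol; the barriers themselves move at least twice as far: 0.6 kcal/mol in the median against 0.2 kcal/mol; these numbers are on the change of level alone, not on how true either level is.

This pair's gap moves by 0.7 kcal/mol, beyond the 0.5 kcal/mol that eight of ten keep; the pair's order holds: the 4-chlorophenyl member has the lower barrier at M06-2X/def2-TZVP and at ωB97M-V/def2-TZVP.

How often such an estimate holds was counted on some computed cases of the class; for further cases it may hold less often.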